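I start with the bonds. In `C[O:5][C:6]Cl.O=[N+]([O-])c1ccc([SiH3:7])cc1>>C[O:5][C@@H:6](Cl)[SiH2:7]c1ccc([N+](=O)[O-])cc1`, C6-Si7 forms, C6-H7 forms and Si7-H7 breaks. The step drawn here, read from left to right, is an insertion of a singlet carbene into the Si-H bond of a hydrosilane. Partner A is `C[O:5][C:6]Cl`, which bears O5 and C6, and partner B is `O=[N+]([O-])c1ccc([SiH3:7])cc1`, which bears Si7 and H7.

Now the neighbours. On the left, C6 has two neighbours, O5 and a chlorine, and it bears no hydrogen. On the right, C6 bears four: O5, the chlorine, Si7 and the former H7. Si7 starts with H7, two further hydrogens and a benzene ring, and a nitro group stands opposite silicon on that ring. So H7 has to leave Si7 for C6, and the silicon has to end up on C6 as well. Both new bonds meet at one carbon.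

That leaves me with plain questions. Does the path pause on the way? What do the three bonds look like at the saddle point? Which new bond has come further? Which partner gives electrons? What does the bending cost? How high is the climb, and where does it end?

I take the path. The path runs in one stage.

Next, the geometry. The optimised saddle point has lengths of 2.05 Å for C6-Si7 and 1.78 Å for C6-H7 and 1.60 Å for Si7-H7 at the transition state. I set that beside the ends of the path: the reactant side has Si7-H7 at 1.49 Å at the reactant end of the path. The product side has C6-Si7 at 1.91 Å at the product end of the path and C6-H7 at 1.10 Å.

Lengths alone leave me short of a common scale, so I turn to bond orders. By bond order is meant the Wiberg bond order in the IAO basis, by charge the IAO charge, at B3LYP-D3(BJ)/def2-SVP. The calculation has C6-Si7 with a bond order of 0.54 at the transition state, C6-H7 with a bond order of 0.32 and Si7-H7 with a bond order of 0.56.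

How far has each one come? C6-Si7 has made 63% of its change in bond order, and C6-H7 has made 35% of its change in bond order. Si7-H7 has made 41% of its change in bond order. I can now rank the forming silicon bond. C6-Si7 is further along than C6-H7 at the transition state, and C6-Si7 is further along than Si7-H7 at the transition state.

Where does the saddle point lie overall? On average the three forming and breaking bonds stand at 46% of their change in bond order at the transition state, and this is a central transition state.

Now the electrons. Which way does charge go? Partner B has given up 0.03 e of charge at the transition state, and partner A has taken up 0.03 e of charge at the transition state. The frontier orbitals offer two pairings. The gap from the HOMO of partner B to the LUMO of partner A at B3LYP-D3(BJ)/def2-SVP, 6.3 eV, is larger than the gap from the HOMO of partner A to the LUMO of partner B at B3LYP-D3(BJ)/def2-SVP, 3.9 eV.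

Energies come next. Here the level is ωB97X-D/def2-TZVP//B3LYP-D3(BJ)/def2-SVP in the gas phase, energies are told in electronic energy and a barrier is measured from the separated molecules, save where something else is named. What does each partner pay to take its shape? The electronic distortion energy of partner A at B3LYP-D3(BJ)/def2-SVP in the gas phase, 3.8 kcal/mol, is smaller than that of partner B, 11.8 kcal/mol. For the two bent partners, the calculation has an electronic interaction energy of -12.8 kcal/mol between the two distorted partners at the transition state at B3LYP-D3(BJ)/def2-SVP in the gas phase. The 3.8 kcal/mol of electronic energy to distort partner A, the 11.8 kcal/mol of electronic energy to distort partner B and the electronic interaction energy of -12.8 kcal/mol between them add up to the barrier of 2.8 kcal/mol in electronic energy above the separated molecules at B3LYP-D3(BJ)/def2-SVP in the gas phase.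

So how high is the climb on the home footing? The computed answer is a 6.1 kcal/mol barrier above the separated molecules, in electronic energy at ωB97X-D/def2-TZVP//B3LYP-D3(BJ)/def2-SVP in the gas phase.

And the end of the step? The two sides stand apart by a reaction energy of -60.9 kcal/mol between the separate, relaxed molecules of the two sides, in electronic energy at ωB97X-D/def2-TZVP//B3LYP-D3(BJ)/def2-SVP in the gas phase.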